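`CCC[C:5](COC/[CH:3]=[CH:8]/[CH:2]=[CH2:4])=[CH2:1]`

A: Start with what hangs on the reacting atoms. C5 carries a propyl group and a methylene that leads to the ether oxygen. It also holds the methylene end C1 through the double bond C1-C5. A second methylene links that oxygen to C3. From C3 a chain runs through C8 and C2 to the methylene end C4, with double bonds at C8-C3 and C4-C2.

B: Draw it out for me.

A: Here it is: `CCC[C:5](COC/[CH:3]=[CH:8]/[CH:2]=[CH2:4])=[CH2:1]>>CCC[C@:5]12COC[C@H:3]1[CH:8]=[CH:2][CH2:4][CH2:1]2`. As drawn, from left to right, this step is an intramolecular Diels-Alder reaction.

B: Which bonds are new?

A: Two bonds form, C4-C1 and C3-C5. C8-C3, C4-C2 and C1-C5 drop to single bonds, and C2-C8 rises to a double bond. The product holds a five-membered ring with the oxygen in it, fused to a six-membered ring with one double bond.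

B: What would someone expect from the structures alone?

A: The forecaster reasoned that the propyl group and the ether oxygen would perturb the reaction only weakly. It expected a barrier set by two unactivated partners, somewhat lowered by the short tether.

B: And the two new bonds?

A: The forecaster argued that the tether should pull C3 and C5 close. C3-C5 should therefore change before C4-C1, which would be free to lag.

B: The position of the saddle point, and the number of stages?

A: The transition state should be central, with both bonds under way and neither complete. The path should run in a single stage, with no plateau for an intermediate.

B: Then to the calculation. What are the terms?

A: Unless something else is named, barriers are counted from the minimum at the reactant end of the path and given in electronic energy, in the gas phase, at B3LYP-D3(BJ)/def2-SVP. Bond orders are Wiberg bond orders in the IAO basis.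

B: Where does the transition state lie?

A: The transition state is reached at 44% of the stretch of the path in which the bonds change. The blind forecast that the transition state would be central does not hold: judged by how far the bond changes have come at the transition state, 35% on average (under 40% early, over 60% late), the transition state is early; the per cent of the stretch says where it lies on the way, which is another measure.

B: How high is that pass?

A: The calculation gives a barrier of 23.2 kcal/mol above the minimum at the reactant end of the path, in electronic energy at ωB97M-V/def2-TZVP//B3LYP-D3(BJ)/def2-SVP in the gas phase. Beside it stands a barrier of 18.2 kcal/mol above the minimum at the reactant end of the path, in electronic energy at B3LYP-D3(BJ)/def2-SVP in the gas phase. The blind forecast of 25.0 kcal/mol for the barrier in electronic energy above the minimum at the reactant end of the path at B3LYP-D3(BJ)/def2-SVP in the gas phase proved 6.8 kcal/mol too high.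

B: What do C4-C1 and C3-C5 look like at the next point along the path?

A: At 50% of the stretch of the path in which the bonds change, the electronic energy at B3LYP-D3(BJ)/def2-SVP in the gas phase is 17.5 kcal/mol above the minimum at the reactant end of the path, with C4-C1 at 2.09 Å (bond order 0.52), C3-C5 at 2.29 Å (0.38).

B: In what sequence do these two bonds change?

A: The blind forecast that C3-C5 would change before C4-C1 along the path has the numbers leaning against it: they put C4-C1 ahead, though not by enough on every measure for a firm call.

B: And how does the path run as a whole?

A: The forecast that the path would run in one stage holds: along the path the bonds change in one stage.

B: Where do C4-C1 and C3-C5 stand further along?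

A: At 96% of the stretch of the path in which the bonds change, the electronic energy at B3LYP-D3(BJ)/def2-SVP in the gas phase is 20.1 kcal/mol below the minimum at the reactant end of the path, with C4-C1 at 1.59 Å (bond order 0.98), C3-C5 at 1.79 Å (0.87). The path goes on beyond the point at 96% of that stretch: the energy there is still 18.4 kcal/mol above the minimum at the product end of the path. The step has a reaction energy that comes to -38.5 kcal/mol between the minima at the two ends of the path, in electronic energy at B3LYP-D3(BJ)/def2-SVP in the gas phase.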